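Bonds to make and break in `COC(=O)[C:9]#[N+:1][N-:4]C.C1COC([C:6]#[N:2])O1>>COC(=O)[c:9]1[n:1][n:4](C)[c:6](C2OCCO2)[n:2]1`: C9-N2 and N4-C6 form, and nothing drawn breaks. As drawn, from left to right, this step is a 1,3-dipolar cycloaddition of a nitrile imine to a cyano group. One molecule, `COC(=O)[C:9]#[N+:1][N-:4]C`, is the nitrile imine, a chain of three atoms: C9, N1, N4. C9 is triple-bonded to N1, which carries the formal plus charge, and N4 carries the formal minus charge. C9 holds a methyl ester group through its carbonyl carbon, and N4 holds a methyl group. The other molecule, `C1COC([C:6]#[N:2])O1`, is a dioxolane with a cyano group: C6 is triple-bonded to N2, and C6 is attached to the ring carbon that stands between the two oxygens. That dioxolane ring has five members: the two oxygens, that carbon and two methylene carbons. The pairing is worth noting: the ester-bearing carbon C9 bonds to the nitrogen of the cyano group, and the methylated nitrogen N4 bonds to its carbon. The product, `COC(=O)[c:9]1[n:1][n:4](C)[c:6](C2OCCO2)[n:2]1`, is a triazole, and its new ring has five members, C9, N1, N4, C6 and N2, none with a formal charge. In a drawing with localised double bonds, C9-N1 and N2-C6 are double where each was triple. On the ring, the methyl group on N4 and the dioxolane on C6 stand on neighbouring atoms, and the ester group on C9 has N1 and N2 as its ring neighbours. A barrier is counted from the separated molecules; barriers are told in electronic energy, at B3LYP-D3(BJ)/def2-SVP; nothing was optimised in a solvent model: the gas-phase geometries are kept, and the energy in such a model is computed on them as they are. This step's barrier is 2.5 kcal/mol in the gas phase and 5.2 kcal/mol in a conductor-like polarizable continuum model of acetonitrile; that makes a shift of +2.7 kcal/mol. With 48 steps of this class counted, the median of the shifts is +3.7 kcal/mol, and +2.2 kcal/mol to +4.7 kcal/mol is the span of eight in ten; this step is one of the counted; it lies within that span. If a further step of this class is in question, the estimate of the barrier in the conductor-like model of acetonitrile is the value in the gas phase plus 3.7 kcal/mol, the margin being 1.5 kcal/mol (so far does the span reach from its median); such a margin leaves the continuum model's own error aside. This step's barrier by the rule is 2.5 kcal/mol plus 3.7 kcal/mol, which is 6.2 kcal/mol; computed in the conductor-like model of acetonitrile, the barrier is 5.2 kcal/mol, a distance of 1.0 kcal/mol, inside the margin; with nothing added the gap would be 2.7 kcal/mol.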